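`C[C:4]#[N+:8][CH2-:3].CCS[CH:2]=[CH2:5]>>CCS[C@@H:2]1[CH2:3][N:8]=[C:4](C)[CH2:5]1`

`[CH:4]#[N+:8][CH2-:3].CCS[CH:2]=[CH2:5]>>CCS[C@@H:2]1[CH2:3][N:8]=[CH:4][CH2:5]1`

Taken from left to right as drawn, each of the two reactions is a 1,3-dipolar cycloaddition of a nitrile ylide to an alkene.

The single change between the two structures is the group on C4: a methyl group in the methyl member, a hydrogen atom in the hydrogen member. On the left-hand side of both members stand two molecules. One is the nitrile ylide, in which N8 links a methylene end, C3, to C4, with a formal negative charge on C3, a formal positive charge on N8 and a triple bond from N8 to C4. The other is an alkene, C2 double-bonded to C5, with an ethylsulfanyl group on C2. On the right-hand side stands one neutral molecule, a five-membered ring. It has two bonds that the left-hand side lacks, C4-C5 and C3-C2. C5-C2 drops to a single bond, and the triple bond at N8 becomes a double bond. On each side the changed group sits directly on C4, an atom of the new C4-C5 bond.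

Either member's reaction energy is a difference between the separate, relaxed molecules of the two sides: right-hand side less left-hand side; which member has the lower, that is the more negative, reaction energy is said only for differences above 1.0 kcal/mol; neither the kind of energy nor the medium changes: each number is an electronic reaction energy in the gas phase; reactants and products keep the structures optimised at B3LYP-D3(BJ)/def2-SVP, at whichever level their energy is computed. At M06-2X/def2-TZVP the methyl member shows a reaction energy of -74.3 kcal/mol, the hydrogen member one of -72.6 kcal/mol, so that the methyl member lies 1.7 kcal/mol lower. The methyl member has a reaction energy of -78.0 kcal/mol at ωB97M-V/def2-TZVP, the hydrogen member one of -75.8 kcal/mol; the methyl member's reaction energy is the lower of the two, by 2.2 kcal/mol. The difference, the hydrogen member's reaction energy less the methyl member's, is itself a reaction energy: that of a formal exchange, the hydrogen member's reaction run forwards and the methyl member's run backwards. On going from M06-2X/def2-TZVP to ωB97M-V/def2-TZVP the reaction energy of the methyl member shifts by -3.7 kcal/mol, the one of the hydrogen member by -3.2 kcal/mol; the difference was +1.7 kcal/mol and becomes +2.2 kcal/mol: a change of 0.5 kcal/mol. For 328 counted pairs from 315 reactions of the class, signs aside, the median is 3.7 kcal/mol for a reaction energy's shift and 0.2 kcal/mol for a difference's change, and 0.4 kcal/mol bounds the change in eight pairs out of ten; 211 pairs can be ranked at M06-2X/def2-TZVP, and at ωB97M-V/def2-TZVP the ranking is unchanged in 201, reversed in none and lost, as too close, in 10; the pairs counted for the class include this pair. On a further pair from this class, the difference at M06-2X/def2-TZVP serves as the estimate at ωB97M-V/def2-TZVP, to within 0.4 kcal/mol eight times out of ten; of the 211 ranked pairs the ranking survives in 201; for a single reaction energy the median shift is 3.7 kcal/mol: at least twice a difference's 0.2 kcal/mol; the accuracy of either level is not what these counts test. For this pair the rule is off by 0.5 kcal/mol, a miss outside the 0.4 kcal/mol that covers eight pairs in ten; the ranking is the same both times: the methyl member lies lower at M06-2X/def2-TZVP and at ωB97M-V/def2-TZVP.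

How often such an estimate holds was counted on some computed cases of the class; for further cases it may hold less often.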